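Start at the reactant end of the path, with every bond still as drawn on the left of `Fc1cccc([C@@H:5]2[CH:1]=[CH:3][O:7]2)c1>>Fc1cccc(/[CH:5]=[CH:1]/[CH:3]=[O:7])c1`. As drawn, from left to right, this step is a four-electron ring opening of a 2H-oxete.

Notes on the left-hand molecule. It holds a four-membered ring of three carbons and one oxygen, and going round it the order is C5, C1, C3, O7, then back to C5. C1 and C3 share the one double bond of that ring. O7 is joined to C3 on one side and to C5 on the other. C5 is the saturated ring carbon and the stereocentre, drawn with a defined configuration. It carries one hydrogen and a phenyl ring. That phenyl ring has a fluorine meta to the aromatic carbon attached to C5, which puts the fluorine four bonds from C5. C1 and C3 each carry one hydrogen and nothing else, and O7 carries no substituent. So the aryl group on C5 is the one group on the four-membered ring besides hydrogen.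

Now the right-hand molecule. It is an open chain with the same atoms, an isomer of the reactant: the aryl group, then C5, C1, C3 and O7 in a row, ending in an aldehyde. C5, C1 and C3 each still carry one hydrogen, and the aryl group is still on C5. The stereocentre at C5 is gone, and the new double bond is drawn trans, with the aryl group and C3 on opposite sides of C1-C5.

Going through the bonds one at a time: O7-C5 breaks, and the four-membered ring is lost with it. O7-C3 rises to a double bond, the carbonyl of the aldehyde. C1-C5 rises to a double bond. C3-C1 drops to a single bond. The other three changes are all on pairs of atoms that stay joined, and no hydrogen moves. Outside the aryl ring, the left side has one double bond and the right side has two. That makes four bond changes to watch along the path, all among C5, C1, C3 and O7.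

How far a bond has come means the share that it has made of its change in Wiberg bond order between the path's two ends; energies are electronic, at B3LYP-D3(BJ)/def2-SVP, in the gas phase, counted from the minimum at the reactant end of the path. 17.1 kcal/mol is the barrier, -33.0 kcal/mol the reaction energy. The saddle point has O7-C5 at 1.97 Å (bond order 0.51). There the breaking bond has come 48% of its way; in its class, 209 steps computed alike, the median is 48% and eight of ten lie between 45% and 57%: this step lies inside that span. Of these steps the half with a reaction energy of -27.6 kcal/mol or under has its saddle points at a median of 48%, the other half at 50%: 2 points apart, the more downhill half the less far along, but step by step the tie is weak (a correlation of +0.23 between reaction energy and progress; under +0.50): in this class the two halves do not part clearly; this step is of the more downhill half. Over 87 classes computed alike the classes' saddle points lie at a median of 27% in the most downhill third of the classes, by their median reaction energies (-107.9 kcal/mol to -31.5 kcal/mol), of 39% in the middle third and of 51% in the third at the uphill end (-9.5 kcal/mol to +39.7 kcal/mol); this step's class, at -27.6 kcal/mol, stands in the middle third; for related steps textbooks know this direction, the more downhill the earlier the saddle point, as the Hammond postulate. Eight of ten or more of the steps of this step's class keep within 9 points of its median; allow for as much on a next step of the class.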